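`CC[C:8]1=[CH:3][C@@H:6](C)[C:5](=[O:1])[CH2:2]1>>CC[C:8](/[CH:3]=[CH:6]/C)=[CH2:2].[C-:5]#[O+:1]`

`C[C@H:6]1[CH:3]=[C:8](C=O)[CH2:2][C:5]1=[O:1]>>C/[CH:6]=[CH:3]/[C:8](C=O)=[CH2:2].[C-:5]#[O+:1]`

The two reactions drawn here belong to one class: read from left to right, each is a cheletropic loss of carbon monoxide from a cyclic ketone to a diene.

Same in both members: a five-membered cyclic ketone with one double bond in the ring and a methyl group on a ring carbon. Reading the labels, C5 is the carbonyl carbon, double-bonded to O1 and flanked by C6, which carries the methyl, and by the methylene carbon C2. The ring double bond runs between C3 and C8, with C3 joined to C6 and C8 joined to C2. Two bonds break, C6-C5 and C2-C5, and no bond forms between atoms that were apart. C6-C3 rises to a double bond, C8-C2 rises to a double bond, C5-O1 rises to a triple bond, and C3-C8 drops to a single bond. The one change is the group on C8: ethyl in the ethyl member, formyl in the formyl member. C8 is in neither breaking bond; it stands next to C2, which loses its bond to C5. Products: carbon monoxide, plus an open-chain diene with that group on C8, a methylene end at C2 and the methyl at C6.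

The geometries come from B3LYP-D3(BJ)/def2-SVP for both kinds of energy, the harmonic frequencies from the same level; a barrier means, for both members, the height above the reactant at its lowest located minimum; the barriers are given at B3LYP-D3(BJ)/def2-SVP, in the gas phase, all of them; a gap is called only where it is larger than 1.0 kcal/mol; for the free energies every molecule counts as an ideal gas at 1 atm and 298.15 K.

In electronic energy one finds a barrier of 52.8 kcal/mol for the ethyl member and of 49.6 kcal/mol for the formyl member, a gap of 3.2 kcal/mol with the formyl member as the lower.

The ethyl member comes to a barrier of 49.2 kcal/mol in free energy, the formyl member to one of 46.1 kcal/mol, a gap of 3.1 kcal/mol with the formyl member as the lower.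

Going from electronic energy to free energy, the barrier of the ethyl member moves by -3.6 kcal/mol, that of the formyl member by -3.5 kcal/mol: the gap (the formyl member's barrier less the ethyl member's) goes from -3.2 kcal/mol to -3.1 kcal/mol and so moves by 0.1 kcal/mol.

For the 320 pairs counted in this class, which 264 reactions make up, a barrier's move has a median size of 3.0 kcal/mol, a gap's move one of 0.3 kcal/mol, and eight of ten gaps move by no more than 0.8 kcal/mol; among the 131 pairs with a called gap in electronic energy the order is the same in free energy for 111, the other way round for none and too close to call for 20; this pair is among those counted.

As for a further pair of this class, what the gap is in electronic energy serves as the estimate in free energy, and eight of ten stay within 0.8 kcal/mol of that; a single barrier is another matter: its median move, 3.0 kcal/mol, is at least twice the gap's, 0.3 kcal/mol; none of these numbers says how accurate the harmonic treatment is.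

This pair's own move of the gap, 0.1 kcal/mol, lies within the 0.8 kcal/mol that covers eight cases of ten; the order of the two holds, with the formyl member the lower in electronic energy as in free energy.

How often such an estimate holds was counted on some computed cases of the class; for further cases it may hold less often.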